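The common partner is `[CH:7]#[N+:2][NH-:1]`: C7 carries one hydrogen and is triple-bonded to N2, which bears a positive formal charge, and N1 bears a negative one. The two ketones are `c1ccc([C:8](C2CC2)=[O:9])cc1` and `COC[C:8](c1ccccc1)=[O:9]`. In each, C8 holds O9 by a double bond and carries a phenyl ring. The third group on C8 is what differs: cyclopropyl in the one, methoxymethyl in the other.

The reaction of the cyclopropyl member is drawn as `[CH:7]#[N+:2][NH-:1].c1ccc([C:8](C2CC2)=[O:9])cc1>>c1ccc([C@:8]2(C3CC3)[NH:1][N:2]=[CH:7][O:9]2)cc1`. Two bonds form, C7-O9 and N1-C8, while O9-C8 drops to a single bond and N2-C7 drops from a triple to a double bond. C8, N1, N2, C7 and O9 then make up a ring of five atoms. The varied group sits on C8, an atom that gains a bond. C8 is also the neighbour of O9, the atom where the other new bond forms. How high is the barrier for each member, how do the two new bonds stand at each transition state, and where does each reaction end?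

The barriers come up for answer now. Energies are given in electronic energy at ωB97M-V/def2-TZVP//B3LYP-D3(BJ)/def2-SVP in the gas phase and a barrier is counted from the separated molecules, unless something else is named. For this pair, going from the methoxymethyl member to the cyclopropyl member raises the barrier in electronic energy above the separated molecules at ωB97M-V/def2-TZVP//B3LYP-D3(BJ)/def2-SVP in the gas phase by 3.4 kcal/mol, from 6.4 kcal/mol to 9.8 kcal/mol.

What do the transition states look like, bond by bond? The charges are IAO charges and the bond orders are of Wiberg's kind, in the IAO basis, at B3LYP-D3(BJ)/def2-SVP. The bond at the varied carbon is N1-C8, and the calculation finds that the two members are about the same in the N1-C8 distance, the charge on C7, the charge on N1 and the charge on O9, all at the transition state.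

The next question concerns the neighbouring atom, O9, where C7 arrives. Here C7-O9 at the transition state of the methoxymethyl member, 2.07 Å, is longer than that bond at the transition state of the cyclopropyl member, 2.01 Å.

What charge sits on C8 itself, the carbon that bears the change? The optimised structures have 0.32 e on C8 at the transition state of the cyclopropyl member and 0.30 e on C8 at the transition state of the methoxymethyl member.

How evenly do the two new bonds form? In the calculation, N1-C8 and C7-O9 are about equally far along at the transition state of the cyclopropyl member. As for the place of this point on the path, the transition state is early in both members.

Where does the step end? The products are the closed rings `C1=NN[C@](c2ccccc2)(C2CC2)O1` and `COC[C@@]1(c2ccccc2)NN=CO1`. For these two, the reaction energy in electronic energy between the separate, relaxed molecules of the two sides at ωB97M-V/def2-TZVP//B3LYP-D3(BJ)/def2-SVP in the gas phase for the cyclopropyl member, -51.5 kcal/mol, is higher than that for the methoxymethyl member, -53.9 kcal/mol.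

One question remains: how far does the difference between the barriers hang on the method? The barrier in electronic energy above the separated molecules at B3LYP-D3(BJ)/def2-SVP in the gas phase for the methoxymethyl member, 5.0 kcal/mol, is lower than that for the cyclopropyl member, 7.8 kcal/mol.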